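How high is the barrier for passing a hydrogen from carbon to palladium in this cation? The drawing sets out the step: `[Pd+:3](<-[P:4](C)(C)C)(<-[P:6](C)(C)C)[CH2:5][CH2:1]c1ccc(cc1Cl)-c1c[nH]c(=O)c(c1S(=O)(C)=O)C(N)=O>>[PdH+:3]<-1(<-[CH2:5]=[CH:1]1c1c(cc(-c2c[nH]c(c(C(N)=O)c2S(=O)(C)=O)=O)cc1)Cl)(<-[P:6](C)(C)C)<-[P:4](C)(C)C`

What happens here is the loss of a beta hydrogen from a cationic palladium alkyl to the metal. At the start Pd3 carries two trimethylphosphine ligands, and the alkyl chain is attached through C5. A neural network potential named OrbMol v2 produced the energies and coordinates. At the start H1 and C1 are held by Pd3 in an agostic contact that is not drawn. This is a single step of the cycle, from a complex taken as already formed. In the drawing Pd3-H1 forms while C1-H1 breaks; C1 joins Pd3 as part of the bound alkene. The whole bears one positive charge, with no counterion. On Pd3, C5 lies opposite P6 at the start and the former H1 opposite P4 at the end, and no rearranged form was examined. C1 carries a benzene ring with a chlorine beside the point of attachment and, opposite that point, a pyridone ring bearing a methylsulfonyl group and a primary amide.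

The forecast was made blind: the forecaster had the drawing, the type of step and a note on the start, and no number. It reasoned that the start was already an agostic cation, with C1-H1 leaning into the vacant site on Pd3, so much of the cost of bringing hydrogen to the metal had been paid, and the positive charge left the metal hungry for those electrons. What remained, in its view, was a short slide of H1 onto Pd3 while C5-C1 took on alkene character. The forecaster took the main penalty to be the hydride forming across from P4, a strong donor, which it judged would raise the barrier slightly and keep the saddle point late in hydrogen transfer, while P6 opposite C5 loosened the alkyl bond toward a side-on hold. The aryl group on C1 seemed to matter little, its help from the emerging styrene-like alkene offset by the twist and mild crowding from the chlorine and by an electron-poor ring that supported positive charge poorly. It therefore settled on a small barrier, with Pd3-H1 almost a finished hydride bond at the transition state and C1-H1 stretched well past its agostic value yet unbroken.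

OrbMol v2 imitates ωB97M-V/def2-TZVPD; a small network trained at that level on like steps corrected the electronic energies. The electronic energies contain no zero-point energy, while a hydrogen moves in this step. Gas-phase electronic energy is meant, counted from the starting form. The profile passes through a saddle point 3.4 kcal/mol above the start. The path was traced from one starting conformer. For the barrier the guess came to 5.0 kcal/mol, 1.6 kcal/mol too high. The end minus the start is -0.3 kcal/mol, too little to call one the lower.

C1-H1 is 1.18 Å in the first minimum and 1.67 Å at the transition state; the guess for C1-H1 at the saddle, 1.50 Å, lay 0.17 Å too short. Pd3-H1 goes from 1.58 Å at the saddle to 1.55 Å in the second minimum; the guess of 1.64 Å for Pd3-H1 at the saddle point turned out 0.06 Å too long. Pd3-C1 is 2.32 Å in the first minimum and 2.28 Å at the saddle point. Pd3-C5 goes from 2.03 Å in the first minimum to 2.15 Å at the transition state and to 2.33 Å in the second minimum, and in the first minimum C5-C1 is 1.49 Å, at the transition state 1.41 Å, in the second minimum 1.36 Å. Pd3-P4 moves from 2.25 Å through 2.33 Å at the saddle to 2.39 Å, while Pd3-P6 is 2.37 Å in the first minimum, 2.31 Å at the saddle and 2.26 Å in the second minimum.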